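`[CH2:1]=[N+:9]=[N-:8].C=CCN1C(=O)[CH:4]=[CH:7]C1=O`

Two bonds have to be made: C1-C4 forms, and N8-C7 forms. No bond is cut outright. I start from `[CH2:1]=[N+:9]=[N-:8]` and `C=CCN1C(=O)[CH:4]=[CH:7]C1=O`. In the small molecule C1 is a methylene end, N9 sits in the middle with a formal positive charge, and N8 is the terminal nitrogen with a formal negative charge. In the other molecule C4 and C7 are the two alkene carbons inside the imide ring, each next to a carbonyl group. The allyl group on the imide nitrogen has a double bond of its own, but it carries no label and stays as drawn.

I draw the product: `C=CCN1C(=O)[C@@H:4]2[CH2:1][N:9]=[N:8][C@@H:7]2C1=O`. C1-N9 drops to a single bond. C4-C7 drops to a single bond. A second ring is now fused to the imide ring along the bond between the two former alkene carbons. At the saddle point the reacting atoms C1, N9, N8, C7 and C4 form a ring of five atoms.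

Now I need energies, and I fix the convention before anything else: the level is B3LYP-D3(BJ)/def2-SVP in the gas phase and the energies are given in electronic energy, unless something else is named; a barrier is counted from the separated molecules. How high is the barrier at the level that found the geometry? What do the other levels give for it?

I take the levels by name, one after another: with the saddle point and the minima on both sides kept as optimised at B3LYP-D3(BJ)/def2-SVP, the barrier in electronic energy above the separated molecules in the gas phase comes to 4.1 kcal/mol at B3LYP-D3(BJ)/def2-SVP, 10.7 kcal/mol at B3LYP/def2-SVP and 8.7 kcal/mol at M06-2X/def2-TZVP.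

Next question: what does the reaction energy come to? For the geometry's own level I find a reaction energy in electronic energy between the separate, relaxed molecules of the two sides at B3LYP-D3(BJ)/def2-SVP in the gas phase that comes to -34.9 kcal/mol. Then comes a reaction energy in electronic energy between the separate, relaxed molecules of the two sides at B3LYP/def2-SVP//B3LYP-D3(BJ)/def2-SVP in the gas phase that comes to -29.5 kcal/mol. After that I note a reaction energy in electronic energy between the separate, relaxed molecules of the two sides at M06-2X/def2-TZVP//B3LYP-D3(BJ)/def2-SVP in the gas phase that comes to -36.6 kcal/mol.

Now the differences in the barrier. As for the dispersion term, at B3LYP-D3(BJ)/def2-SVP, in electronic energy, the D3(BJ) dispersion term lowers the barrier, counted from the separated molecules, by 6.6 kcal/mol. For the remaining level, set against B3LYP-D3(BJ)/def2-SVP, M06-2X/def2-TZVP//B3LYP-D3(BJ)/def2-SVP raises the barrier, counted from the separated molecules, by 4.6 kcal/mol, both in electronic energy in the gas phase.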